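Student: How far does the barrier of this ring expansion depend on the level at which it is evaluated?

Tutor: Let us begin with the molecule as drawn, `O=C1C[N:2]([CH3:5])[CH2:7]1`. It is a four-membered ring that holds the nitrogen N2, two methylene groups next to it and a carbonyl carbon opposite. C7 is one of those methylene groups, bonded to N2 on one side and to the carbonyl carbon on the other. Outside the ring, N2 carries a methyl group, whose carbon is C5 and one of whose hydrogens is H5.

Now look at the product, `O=C1C[NH:2][CH2:5][CH2:7]1`. It is a five-membered ring, and C5 has become a member of it, placed between N2 and C7. N2 now carries the former H5. Reading the two drawings side by side, the N2-C7 bond breaks and the C5-H5 bond breaks, while a new C5-C7 bond forms and a new N2-H5 bond forms. At the saddle point the reacting atoms N2, C5, C7 and H5 make up a ring of four atoms. The carbonyl group and the other methylene group keep their bonds throughout.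

The saddle point and the minima on both sides of it were optimised once, and the remaining levels are single points on those structures. Before any energy, the convention: the level is B3LYP-D3(BJ)/def2-SVP in the gas phase and the energies are given in electronic energy, unless something else is named; a barrier is counted from the minimum at the reactant end of the path.

What does each change of level do to the barrier of this step? What does the dispersion term do? Starting with that term, at B3LYP-D3(BJ)/def2-SVP, in electronic energy, the D3(BJ) dispersion term moves the barrier, counted from the minimum at the reactant end of the path, by 0.3 kcal/mol, which counts as about the same. Next comes a level with another basis set: going from B3LYP-D3(BJ)/def2-SVP to M06-2X/def2-TZVP//B3LYP-D3(BJ)/def2-SVP, in electronic energy in the gas phase, moves the barrier, counted from the minimum at the reactant end of the path, by 0.6 kcal/mol, which counts as about the same. For the remaining level, going from B3LYP-D3(BJ)/def2-SVP to ωB97M-V/def2-TZVP//B3LYP-D3(BJ)/def2-SVP, in electronic energy in the gas phase, lowers the barrier, counted from the minimum at the reactant end of the path, by 1.1 kcal/mol.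

How high, then, is the barrier itself at each of these levels? Taking them in that order, keeping the structures of the saddle point and of the minima on both sides as B3LYP-D3(BJ)/def2-SVP gave them, the barrier in electronic energy above the minimum at the reactant end of the path in the gas phase is 84.0 kcal/mol at B3LYP-D3(BJ)/def2-SVP, 84.4 kcal/mol at B3LYP/def2-SVP, 83.4 kcal/mol at M06-2X/def2-TZVP and 82.9 kcal/mol at ωB97M-V/def2-TZVP.

And what of the energy between the two rings? At the geometry's own level the calculation finds a -22.2 kcal/mol reaction energy in electronic energy between the minima at the two ends of the path at B3LYP-D3(BJ)/def2-SVP in the gas phase. With the dispersion term left out, the step has a -21.5 kcal/mol reaction energy in electronic energy between the minima at the two ends of the path at B3LYP/def2-SVP//B3LYP-D3(BJ)/def2-SVP in the gas phase. The next single points yield a -24.0 kcal/mol reaction energy in electronic energy between the minima at the two ends of the path at M06-2X/def2-TZVP//B3LYP-D3(BJ)/def2-SVP in the gas phase. The remaining level assigns the step a -24.2 kcal/mol reaction energy in electronic energy between the minima at the two ends of the path at ωB97M-V/def2-TZVP//B3LYP-D3(BJ)/def2-SVP in the gas phase.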